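Notes to self on the chlorofuran plus bromoacrolein cycloaddition. The forecaster could see the two drawn reactants, the drawn product, the list of bonds that change, and the conditions asked about; it could see no energy, no length and no bond order from the calculation. The reaction as drawn is `Cl[c:2]1o[cH:7][cH:3][cH:9]1.O=C[C:1](Br)=[CH2:6]>>O=C[C@:1]1(Br)[C@:2]2(Cl)O[C@@H:7]([CH:3]=[CH:9]2)[CH2:6]1`. To fix the names, partner A is `Cl[c:2]1[cH:9][cH:3][cH:7]o1`, which bears C2, C3, C7 and C9, and partner B is `[CH2:6]=[C:1](Br)C=O`, which bears C1 and C6.

What the drawings alone say. Partner A is a five-membered ring with one oxygen, and the chlorine stands on C2, next to that oxygen. C7 is the other carbon next to the oxygen and carries only a hydrogen. Partner B has a bromine and a formyl group on C1, while C6 is a plain methylene end. Two bonds form: C2-C1 forms and C7-C6 forms. Inside the old ring C2-C9 drops to a single bond, C3-C7 drops to a single bond, and C9-C3 rises to a double bond. In partner B, C1-C6 drops to a single bond. The ring oxygen ends up as a bridge in the bicyclic product. The path treated here is the exo one, with the formyl group in the s-cis arrangement relative to the C1-C6 double bond, and the reacting atoms form a ring of six at the saddle point.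

Now the forecast, shortened. The forecaster reasoned that C7 should be the nucleophilic end of partner A and that C6 should be the electrophilic end of partner B. It therefore expected C7-C6 to be the tighter contact at the transition state. The forecaster thought that C2-C1 would stay long, because both of its carbons carry heavy substituents and because this bond should be the last to develop in terms of charge. For the barrier, the forecaster argued that partner A would be reluctant to give up the stabilisation of its ring, that the s-cis arrangement should cost something, and that chlorine and bromine would get in each other's way. Against this it expected the formyl group to help partner B along. On position, the forecaster reasoned that one bond would be partly made and the other hardly started, and that the reaction should release only a small amount of energy, so it expected a middling point on the path.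

On to the computed geometry. For the bond between the two substituted carbons, the optimised saddle point has a C2-C1 distance of 2.75 Å at the transition state. The forecast of 2.65 Å for C2-C1 is 0.10 Å shorter than the calculated value and counts as a hit. The bond at the unsubstituted ends comes next, and here the structure shows a C7-C6 distance of 1.83 Å. For this second contact, the forecast of 2.05 Å for C7-C6 is 0.22 Å longer than the calculated value. For reference on where both are heading, the adduct has a C2-C1 distance of 1.58 Å at the product end of the path and a C7-C6 distance of 1.56 Å.

Energies need a convention: energies are given in electronic energy at ωB97M-V/def2-TZVP//B3LYP-D3(BJ)/def2-SVP in the gas phase, unless something else is named, and a barrier is counted from the separated molecules. Splitting the climb into parts, the 16.0 kcal/mol of electronic energy to distort partner A, the 13.9 kcal/mol of electronic energy to distort partner B and the electronic interaction energy of -19.0 kcal/mol between them add up to the barrier of 10.9 kcal/mol in electronic energy above the separated molecules at B3LYP-D3(BJ)/def2-SVP in the gas phase. With the refined single-point energy on that geometry, the calculation arrives at a barrier of 17.7 kcal/mol in electronic energy above the separated molecules at ωB97M-V/def2-TZVP//B3LYP-D3(BJ)/def2-SVP in the gas phase. The blind forecast of 19.5 kcal/mol for the barrier in electronic energy above the separated molecules at ωB97M-V/def2-TZVP//B3LYP-D3(BJ)/def2-SVP in the gas phase lies 1.8 kcal/mol over the calculated value and counts as a hit. The whole step comes with a reaction energy of -16.2 kcal/mol in electronic energy between the separate, relaxed molecules of the two sides at ωB97M-V/def2-TZVP//B3LYP-D3(BJ)/def2-SVP in the gas phase.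

Last question: how far along the path does the saddle point sit? A note on definitions: the bond orders are of Wiberg's kind, in the IAO basis and the charges are IAO charges, at B3LYP-D3(BJ)/def2-SVP. Bond by bond, C7-C6 has covered 62% of the way to its product bond order at the transition state, and C2-C1 has covered 16% of the way to its product bond order. Averaging, on average the two forming bonds stand at 39% of their change in bond order. Regarding where that leaves the saddle point, the blind forecast that the transition state would be central does not hold: the transition state is early.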